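The forecaster thought of an azide closing onto an electron-poor alkene on seeing `N#CC[N:3]=[N+:4]=[N-:1].C[C:8](C)=[CH:5]C(=O)C(F)(F)F>>C[C:8]1(C)[N:1]=[N:4][N:3](CC#N)[C@H:5]1C(=O)C(F)(F)F`. The step drawn here, read from left to right, is a 1,3-dipolar cycloaddition of an azide to an alkene. Partner A is `N#CC[N:3]=[N+:4]=[N-:1]`, which bears N1, N3 and N4, and partner B is `C[C:8](C)=[CH:5]C(=O)C(F)(F)F`, which bears C5 and C8.

The drawing settles some matters by itself. N3 carries the cyanomethyl group, C5 carries a hydrogen and a ketone carbonyl bearing the trifluoromethyl group, and C8 carries two methyl groups. Two bonds form, N3-C5 and N1-C8, so N1, N4, N3, C5 and C8 close a ring of five atoms. The three nitrogens stay in a row inside that ring, with N1 bound to C8 and N3 bound to C5. The drawing leaves open what the top of the path looks like and how much energy the climb takes.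

The forecaster mistakenly reasoned that the ketone would activate C5, when in fact the ketone makes the β carbon, C8, the electrophilic one. It also mistook N3 for the electrophilic nitrogen, which in an azide is the terminal one, here N1. The forecaster expected N3-C5 to be the shorter of the two forming bonds at the transition state for those reasons. N1-C8 should be the longer one because the terminal nitrogen would have to reach a fully substituted carbon with two methyl groups. The forecaster judged that the substitution at C8 and the lost conjugation of the azide would push the barrier up. It expected a central transition state, with both bonds clearly forming and neither close to its final length.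

Each of those claims needs a number, and one prior matter comes first. Does a single saddle point join the partners to the ring? The calculation finds that the path has a single stage, and the saddle point carries a single imaginary frequency of 405i cm-1.

How long are the two forming bonds there? The optimised structure has N3-C5 at 2.15 Å at the transition state, and the forecast of 2.05 Å for N3-C5 turned out 0.10 Å too short, which counts as a hit. Its counterpart is N1-C8 at 1.98 Å: the forecast of 2.35 Å for N1-C8 turned out 0.37 Å too long. For scale, the closed ring has N3-C5 at 1.45 Å at the product end of the path and N1-C8 at 1.49 Å.

A second measure comes in here: bond orders are Wiberg bond orders in the IAO basis and charges are IAO charges, at B3LYP-D3(BJ)/def2-SVP. The saddle point shows N3-C5 with a bond order of 0.33 at the transition state and N1-C8 with a bond order of 0.45. Three more bonds inside the ring deserve a look at the same point. There the calculation has N3-N4 with a bond order of 1.41, C5-C8 with a bond order of 1.34 and N4-N1 with a bond order of 2.05. Set against both ends of the path, N3-C5 has made 34% of its change in bond order, and N1-C8 has made 47% of its change in bond order. On average the two forming bonds stand at 40% of their change in bond order. The blind forecast that the transition state would be central holds: this is a central transition state.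

How much charge crosses between the partners at that point? Partner B has given up 0.03 e of charge at the transition state, and partner A has taken up 0.03 e of charge at the transition state. Across the frontier orbitals the calculation counts a gap of 5.7 eV from the HOMO of partner A to the LUMO of partner B at B3LYP-D3(BJ)/def2-SVP and a gap of 5.9 eV from the HOMO of partner B to the LUMO of partner A at B3LYP-D3(BJ)/def2-SVP.

The energies need a convention before they can be read. Unless the sentence names something else, read every energy as electronic energy at ωB97M-V/def2-TZVP on geometries from B3LYP-D3(BJ)/def2-SVP in the gas phase and every barrier as measured from the complex of the two partners. Reaching its saddle-point shape takes partner A an electronic distortion energy of partner A of 25.3 kcal/mol at B3LYP-D3(BJ)/def2-SVP in the gas phase. Partner B needs an electronic distortion energy of partner B of 12.5 kcal/mol at B3LYP-D3(BJ)/def2-SVP in the gas phase. Against these stands an electronic interaction energy of -23.4 kcal/mol between the two distorted partners at the transition state at B3LYP-D3(BJ)/def2-SVP in the gas phase.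

Where does the path end? The closed ring lies at its far end, with a reaction energy that comes to -21.5 kcal/mol in electronic energy between the minima at the two ends of the path at ωB97M-V/def2-TZVP//B3LYP-D3(BJ)/def2-SVP in the gas phase.

One question remains: how high is the saddle point? The barrier in electronic energy above the complex of the two partners in the gas phase, always with the saddle point and the minima on both sides as optimised at B3LYP-D3(BJ)/def2-SVP, comes to 24.9 kcal/mol at B3LYP-D3(BJ)/def2-SVP, 25.6 kcal/mol at B3LYP/6-31G(d), 27.0 kcal/mol at B3LYP-D3(BJ)/def2-TZVP, 23.6 kcal/mol at PBE0-D3(BJ)/def2-SVP and 28.2 kcal/mol at ωB97M-V/def2-TZVP. The blind forecast of 20.5 kcal/mol for the barrier in electronic energy above the complex of the two partners at ωB97M-V/def2-TZVP//B3LYP-D3(BJ)/def2-SVP in the gas phase turned out 7.7 kcal/mol too low.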